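`C[CH:7](O)[N:8]=[CH2:1]`

Bonds to begin with. H1-H7 forms. C1-H1 breaks. C7-H7 breaks. That is the whole list of made and broken bonds, and I keep it in front of me.

Now the molecule: `C[CH:7](O)[N:8]=[CH2:1]`. C7 carries a methyl group, a hydroxyl group, H7 and N8. N8 is doubly bonded to C1, the methylene end, and H1 sits on C1. The two hydrogens that must meet are on the two carbons flanking N8. They leave as `[H][H]`.

What stays is `C[C:7](O)=[N+:8]=[CH-:1]`. I read it as drawn. C7 has given up H7, and C7-N8 rises to a double bond. N8 now holds two double bonds and a formal positive charge. C1 keeps one hydrogen and a formal negative charge. The whole step is `C[CH:7](O)[N:8]=[CH2:1]>>C[C:7](O)=[N+:8]=[CH-:1].[H][H]`.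

The saddle point and the minima on both sides were optimised at B3LYP-D3(BJ)/def2-SVP in the gas phase. Every other level is a single point on those structures.

My questions. How high is the barrier at the level of the geometries? What does each of the other levels give for it? What is the reaction energy at each level? By how much, and in which direction, does each level shift the barrier?

I need a convention before any energy: barriers are counted from the minimum at the reactant end of the path; unless something else is named they are given in electronic energy, in the gas phase, at B3LYP-D3(BJ)/def2-SVP.

Barriers now, all four side by side: keeping the structures of the saddle point and of the minima on both sides as B3LYP-D3(BJ)/def2-SVP gave them, the barrier in electronic energy above the minimum at the reactant end of the path in the gas phase is 65.6 kcal/mol at B3LYP-D3(BJ)/def2-SVP, 66.9 kcal/mol at B3LYP/def2-SVP, 74.3 kcal/mol at M06-2X/def2-TZVP and 73.4 kcal/mol at ωB97M-V/def2-TZVP.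

Reaction energies next, in the same order of levels. At the level of the geometries the computed value is a reaction energy in electronic energy between the minima at the two ends of the path at B3LYP-D3(BJ)/def2-SVP in the gas phase that comes to 53.9 kcal/mol. Leaving off the dispersion term, I find a reaction energy in electronic energy between the minima at the two ends of the path at B3LYP/def2-SVP//B3LYP-D3(BJ)/def2-SVP in the gas phase that comes to 53.5 kcal/mol. The third level yields a reaction energy in electronic energy between the minima at the two ends of the path at M06-2X/def2-TZVP//B3LYP-D3(BJ)/def2-SVP in the gas phase that comes to 57.9 kcal/mol. The fourth level has a reaction energy in electronic energy between the minima at the two ends of the path at ωB97M-V/def2-TZVP//B3LYP-D3(BJ)/def2-SVP in the gas phase that comes to 59.3 kcal/mol.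

Now the shifts of the barrier, one level at a time, same order again. Set against B3LYP-D3(BJ)/def2-SVP, B3LYP/def2-SVP//B3LYP-D3(BJ)/def2-SVP raises the barrier, counted from the minimum at the reactant end of the path, by 1.3 kcal/mol, both in electronic energy in the gas phase. Set against B3LYP-D3(BJ)/def2-SVP, M06-2X/def2-TZVP//B3LYP-D3(BJ)/def2-SVP raises the barrier, counted from the minimum at the reactant end of the path, by 8.6 kcal/mol, both in electronic energy in the gas phase. Set against B3LYP-D3(BJ)/def2-SVP, ωB97M-V/def2-TZVP//B3LYP-D3(BJ)/def2-SVP raises the barrier, counted from the minimum at the reactant end of the path, by 7.8 kcal/mol, both in electronic energy in the gas phase.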